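`N=[C:7]=[C:3](N)C[C:5](=O)[OH:9]`

Let us start with the bonds. C5-C3 forms, O9-C7 forms, and C5-O9 breaks. Those are the changes we can read straight off the drawing, so let us put the whole step on the board: `N=[C:7]=[C:3](N)C[C:5](=O)[OH:9]>>[H]/N=[C:7](\[OH:9])[C:3]1(N)C[C:5]1=O`.

What does the reactant `N=[C:7]=[C:3](N)C[C:5](=O)[OH:9]` look like? C7 stands between a terminal nitrogen and C3, with a double bond drawn to each side. C3 carries an amino group and a methylene group, and that methylene links it to C5, the carbon of the acid group. O9 is the hydroxyl oxygen on C5.

Now the product `[H]/N=[C:7](\[OH:9])[C:3]1(N)C[C:5]1=O`. The hydroxyl group has left C5 and sits on C7. C3, the methylene carbon and C5 make a three-membered ring, and C5 keeps its carbonyl oxygen. So the hydroxyl group moves across as a unit while the carbon skeleton closes up.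

At the saddle point the reacting atoms C3, C5, O9 and C7 form a ring of four atoms. How high is the climb through such an arrangement? And how much does the answer move when we keep the geometries and change the level? We need a convention for that: the level is B3LYP-D3(BJ)/def2-SVP in the gas phase and the energies are given in electronic energy, unless something else is named; a barrier is counted from the minimum at the reactant end of the path.

We walk through the levels by name, and the calculation tells us that on the geometries optimised at B3LYP-D3(BJ)/def2-SVP, the saddle point's and those of the minima on both sides, the barrier in electronic energy above the minimum at the reactant end of the path in the gas phase comes to 50.7 kcal/mol at B3LYP-D3(BJ)/def2-SVP, 51.6 kcal/mol at B3LYP/def2-SVP, 55.1 kcal/mol at M06-2X/def2-TZVP and 54.0 kcal/mol at ωB97M-V/def2-TZVP.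

What about the two ends of the path against each other? At the geometry's own level we find a 17.1 kcal/mol reaction energy in electronic energy between the minima at the two ends of the path at B3LYP-D3(BJ)/def2-SVP in the gas phase. With the dispersion term left out we get a 17.5 kcal/mol reaction energy in electronic energy between the minima at the two ends of the path at B3LYP/def2-SVP//B3LYP-D3(BJ)/def2-SVP in the gas phase. Next on the board comes a 16.8 kcal/mol reaction energy in electronic energy between the minima at the two ends of the path at M06-2X/def2-TZVP//B3LYP-D3(BJ)/def2-SVP in the gas phase. The fourth entry is a 16.8 kcal/mol reaction energy in electronic energy between the minima at the two ends of the path at ωB97M-V/def2-TZVP//B3LYP-D3(BJ)/def2-SVP in the gas phase.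

Now the shifts of the barrier, in the same order. As for the dispersion term, at B3LYP-D3(BJ)/def2-SVP, in electronic energy, the D3(BJ) dispersion term moves the barrier, counted from the minimum at the reactant end of the path, by 0.9 kcal/mol, which counts as about the same. Going from B3LYP-D3(BJ)/def2-SVP to M06-2X/def2-TZVP//B3LYP-D3(BJ)/def2-SVP, in electronic energy in the gas phase, raises the barrier, counted from the minimum at the reactant end of the path, by 4.5 kcal/mol. Going from B3LYP-D3(BJ)/def2-SVP to ωB97M-V/def2-TZVP//B3LYP-D3(BJ)/def2-SVP, in electronic energy in the gas phase, raises the barrier, counted from the minimum at the reactant end of the path, by 3.3 kcal/mol.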